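How high is the barrier of this step, and which number does "the barrier" actually mean?

Let us start with the drawing: `C[C@H](C(F)F)[c:7]1[n:5][s:3][c:6](=O)[o:2]1>>C[C@H](C(F)F)[C:7]#[N+:5][S-:3].O=[C:6]=[O:2]`. On the left stands a five-membered ring of C7, N5, S3, C6 and O2. C7 carries the side chain, a tertiary carbon that bears a methyl group and a difluoromethyl group. C6 sits between S3 and O2 and carries a carbonyl oxygen. On the right, C7-O2 and S3-C6 are gone, C7-N5 is drawn as a triple bond, and C6-O2 is a double bond in a separate small molecule. The step drawn here, read from left to right, is a loss of carbon dioxide from a 1,3,4-oxathiazol-2-one to a nitrile sulfide.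

What could one foresee from this? The forecaster reasoned that the side chain would offer no conjugation to the developing dipole. The forecaster expected the difluoromethyl group to pull density from C7 and to raise the barrier a little. It thought that the carbonyl at C6 would be cheap to rearrange, and it judged that the cost would lie in parting S3 from C6 and O2 from C7. The forecaster thought that the two lost ring bonds would be roughly repaid by two new pi bonds, and it expected the energy-rich nitrile sulfide to leave the step uphill in electronic energy.

Now for numbers, and for the convention behind them: unless something else is named, an energy here is an electronic energy at ωB97M-V/def2-TZVP on geometries from B3LYP-D3(BJ)/def2-SVP in the gas phase, and a barrier is counted from the reactant at its lowest located minimum. The calculation gives this step a barrier of 39.9 kcal/mol in electronic energy above the reactant at its lowest located minimum at ωB97M-V/def2-TZVP//B3LYP-D3(BJ)/def2-SVP in the gas phase. The blind forecast of 34.0 kcal/mol for the barrier in electronic energy above the reactant at its lowest located minimum at ωB97M-V/def2-TZVP//B3LYP-D3(BJ)/def2-SVP in the gas phase lies 5.9 kcal/mol under the calculated value.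

The path itself begins at a minimum of its own, the one at its reactant end. Counted from that point, the step shows a barrier of 40.0 kcal/mol in electronic energy above the minimum at the reactant end of the path at ωB97M-V/def2-TZVP//B3LYP-D3(BJ)/def2-SVP in the gas phase.

Next, keep the geometries and change the level. On the geometries optimised at B3LYP-D3(BJ)/def2-SVP, the saddle point's and those of the minima on both sides, the barrier in electronic energy above the reactant at its lowest located minimum in the gas phase comes to 33.1 kcal/mol at B3LYP-D3(BJ)/def2-SVP, 33.8 kcal/mol at B3LYP-D3(BJ)/6-31G(d), 32.9 kcal/mol at B3LYP-D3(BJ)/def2-TZVP, 40.2 kcal/mol at PBE0-D3(BJ)/def2-TZVP and 39.9 kcal/mol at ωB97M-V/def2-TZVP. Each of these can be set against the geometry's own level. In electronic energy in the gas phase, the change from B3LYP-D3(BJ)/def2-SVP to B3LYP-D3(BJ)/6-31G(d)//B3LYP-D3(BJ)/def2-SVP moves the barrier, counted from the reactant at its lowest located minimum, by 0.7 kcal/mol, which counts as about the same. Next, in electronic energy in the gas phase, the change from B3LYP-D3(BJ)/def2-SVP to B3LYP-D3(BJ)/def2-TZVP//B3LYP-D3(BJ)/def2-SVP moves the barrier, counted from the reactant at its lowest located minimum, by 0.2 kcal/mol, which counts as about the same. With a change of functional, in electronic energy in the gas phase, the change from B3LYP-D3(BJ)/def2-SVP to PBE0-D3(BJ)/def2-TZVP//B3LYP-D3(BJ)/def2-SVP raises the barrier, counted from the reactant at its lowest located minimum, by 7.1 kcal/mol.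

Continuum solvents come last. Going from the gas phase to a conductor-like polarizable continuum model of acetonitrile at B3LYP-D3(BJ)/def2-SVP, in electronic energy, lowers the barrier, counted from the reactant at its lowest located minimum, by 1.3 kcal/mol. For the same solvent in a second model, going from the gas phase to the SMD (solvation model based on density) continuum model of acetonitrile at B3LYP-D3(BJ)/def2-SVP, in electronic energy, lowers the barrier, counted from the reactant at its lowest located minimum, by 1.8 kcal/mol. A second solvent, again in two models, comes after that. With the first of these, going from the gas phase to a conductor-like polarizable continuum model of toluene at B3LYP-D3(BJ)/def2-SVP, in electronic energy, moves the barrier, counted from the reactant at its lowest located minimum, by 0.6 kcal/mol, which counts as about the same. With the other, going from the gas phase to the SMD (solvation model based on density) continuum model of toluene at B3LYP-D3(BJ)/def2-SVP, in electronic energy, moves the barrier, counted from the reactant at its lowest located minimum, by 0.9 kcal/mol, which counts as about the same.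

Finally, where does the step lead? The path ends with a reaction energy in electronic energy between the minima at the two ends of the path at ωB97M-V/def2-TZVP//B3LYP-D3(BJ)/def2-SVP in the gas phase that comes to 18.3 kcal/mol. Its two ends also show a reaction energy in electronic energy between the minima at the two ends of the path at B3LYP-D3(BJ)/def2-SVP in the gas phase that comes to 9.8 kcal/mol. The separated molecules give a reaction energy in electronic energy between the separate, relaxed molecules of the two sides at ωB97M-V/def2-TZVP//B3LYP-D3(BJ)/def2-SVP in the gas phase that comes to 23.2 kcal/mol. The blind forecast of 10.0 kcal/mol for the reaction energy in electronic energy between the separate, relaxed molecules of the two sides at ωB97M-V/def2-TZVP//B3LYP-D3(BJ)/def2-SVP in the gas phase lies 13.2 kcal/mol under the calculated value.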